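All the forecaster had were the drawn structures, the list of bonds that change, and the method; it had no geometry and no energy. The reactants are propene, `C=[CH:1]C`, and `[H]/N=[CH:5]\[N:4](N)N`. In propene C1 is the inner alkene carbon, bearing a methyl group and the hydrogen H1. In the other reactant C5 is the imine carbon, and it is tied to N4, a nitrogen that carries two amino groups. The products are `[H]/N=[CH:5]\[C:1](=C)C` and `N[NH:4]N`. Reading one side against the other, C1-H1 breaks and N4-C5 breaks, while C1-C5 forms and H1-N4 forms. The four reacting atoms make a ring of four atoms at the transition state.

The forecaster reasoned that a ring this small would give the migrating hydrogen poor orbital overlap. It reasoned that the bond from an alkene carbon to hydrogen is among the stronger ones of its type, so that it would need considerable stretching before N4 could take the hydrogen. To the forecaster these two points should set the height of the barrier. The forecaster judged N4 a reasonable acceptor and a tolerable leaving group, because the two amino groups would raise its electron density. The forecaster thought that the imine nitrogen would help the new carbon-carbon bond by keeping C5 conjugated. The forecaster pictured the energy balance as mildly favourable, since a strong bond to hydrogen and a weak carbon-nitrogen bond would be traded for a conjugated carbon-carbon bond and a nitrogen-hydrogen bond. From that balance it expected a central transition state, with the forming carbon-carbon bond still long and the bond from carbon to hydrogen stretched.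

The RGD1 data set reports no path followed from this saddle point at a DFT level; it assigned the saddle point to this reaction with a trained classifier. The saddle point and the energies are the set's: electronic energies at B3LYP-D3/TZVP in the gas phase, each side as the set optimised it, each molecule on its own. Ours, at B3LYP-D3(BJ)/def2-SVP on the set's geometries, are the bond orders (Wiberg, IAO basis) and the IAO charges.

The geometry of the four-atom ring comes before the energies. The optimised saddle point has C1-C5 at 2.29 Å at the transition state. For this new carbon-carbon contact, the forecast of 2.15 Å for C1-C5 came out 0.14 Å too short, which counts as a hit. The hydrogen side of the ring shows C1-H1 at 1.71 Å. The forecast of 1.38 Å for C1-H1 came out 0.33 Å too short. The other two ring bonds stand as H1-N4 at 1.10 Å and N4-C5 at 1.58 Å.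

How far has each bond changed in this one picture? On the two bonds to hydrogen: C1-H1 has made 79% of its change in bond order, and H1-N4 has made 69% of its change in bond order. On the two bonds to C5: C1-C5 has made 28% of its change in bond order, and N4-C5 has made 32% of its change in bond order. Set side by side, at the transition state, C1-H1 is further along than C1-C5, and at the transition state, H1-N4 is further along than N4-C5. Over the whole ring, the four forming and breaking bonds have made 52% of their change in bond order on average at the transition state, with a synchronicity of 0.72 at the transition state. As to where the saddle point sits between the two sides, the blind forecast that the transition state would be central holds: the saddle point is central.

Now the energies. From reactants to products the calculation gives a reaction energy of 1.8 kcal/mol. For the back reaction there is a reverse barrier above the separate products that comes to 74.3 kcal/mol. In the forward direction the saddle point stands for a barrier of 76.1 kcal/mol above the separate reactants. On that height, the blind forecast of 52.0 kcal/mol for the barrier came out 24.1 kcal/mol too low.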